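In the fluoroketene `O=[C:3]=[CH:1]F`, C1 carries a fluorine and a hydrogen and is double-bonded to C3, which is double-bonded in turn to an oxygen. In the aldehyde `CC(C)(C)C[CH:4]=[O:7]`, the carbonyl carbon C4 carries a hydrogen and a neopentyl group, and O7 is its oxygen. Two new bonds must form, C1-C4 and C3-O7, while C1-C3 and C4-O7 each drop to a single bond. The product `CC(C)(C)C[C@H]1OC(=O)[C@H]1F` is a four-membered lactone.

The forecaster reasoned that fluorine would make C3 more electrophilic. It judged the aldehyde oxygen to be a weak nucleophile without a Lewis acid, and it expected that weakness to weigh on the barrier. The forecaster also reasoned that two sigma bonds would replace two pi bonds. It expected the four-membered ring to offset part of that gain, and it thought that relief of the cumulated system would add to the gain. Fluorine was thought to temper the energy release slightly by stabilising the reactant ketene, but that premise is mistaken, since fluorine destabilises a ketene.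

From here on, energies are given in electronic energy at ωB97M-V/def2-TZVP//B3LYP-D3(BJ)/def2-SVP in the gas phase, unless something else is named, and a barrier is counted from the separated molecules. The calculation finds a barrier in electronic energy above the separated molecules at ωB97M-V/def2-TZVP//B3LYP-D3(BJ)/def2-SVP in the gas phase that comes to 18.9 kcal/mol. On the height of the climb, the blind forecast of 28.0 kcal/mol for the barrier in electronic energy above the separated molecules at ωB97M-V/def2-TZVP//B3LYP-D3(BJ)/def2-SVP in the gas phase lies 9.1 kcal/mol over the calculated value. The overall change comes to a reaction energy of -45.1 kcal/mol in electronic energy between the separate, relaxed molecules of the two sides at ωB97M-V/def2-TZVP//B3LYP-D3(BJ)/def2-SVP in the gas phase. The blind forecast of -25.0 kcal/mol for the reaction energy in electronic energy between the separate, relaxed molecules of the two sides at ωB97M-V/def2-TZVP//B3LYP-D3(BJ)/def2-SVP in the gas phase lies 20.1 kcal/mol over the calculated value.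

The separated molecules are one starting point for the count. The two partners also form a complex, and from that minimum the calculation has a barrier in electronic energy above the complex of the two partners at ωB97M-V/def2-TZVP//B3LYP-D3(BJ)/def2-SVP in the gas phase that comes to 23.1 kcal/mol. The distance between the two zeros has a number of its own. Counted from the complex of the two partners the barrier in electronic energy at B3LYP-D3(BJ)/def2-SVP in the gas phase is 6.7 kcal/mol higher than counted from the separated molecules. Keep basis-set superposition in mind: with a double-zeta basis, partners that sit close use each other's basis functions, so the complex and the saddle point both come out a few kcal/mol too low relative to the separated molecules.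

The next question concerns the method of the energy, with the geometries held fixed. The barrier in electronic energy above the separated molecules in the gas phase, always with the saddle point and the minima on both sides as optimised at B3LYP-D3(BJ)/def2-SVP, comes to 12.8 kcal/mol at B3LYP-D3(BJ)/def2-SVP, 12.0 kcal/mol at B3LYP-D3(BJ)/6-31G(d), 16.7 kcal/mol at ωB97X-D/def2-SVP, 20.4 kcal/mol at ωB97X-D/def2-TZVP and 18.9 kcal/mol at ωB97M-V/def2-TZVP. Three of the other levels can also be held against the one that produced the geometries. In electronic energy in the gas phase, the change from B3LYP-D3(BJ)/def2-SVP to B3LYP-D3(BJ)/6-31G(d)//B3LYP-D3(BJ)/def2-SVP moves the barrier, counted from the separated molecules, by 0.8 kcal/mol, which counts as about the same. In the same way, in electronic energy in the gas phase, the change from B3LYP-D3(BJ)/def2-SVP to ωB97X-D/def2-SVP//B3LYP-D3(BJ)/def2-SVP raises the barrier, counted from the separated molecules, by 3.9 kcal/mol. And finally, in electronic energy in the gas phase, the change from B3LYP-D3(BJ)/def2-SVP to ωB97X-D/def2-TZVP//B3LYP-D3(BJ)/def2-SVP raises the barrier, counted from the separated molecules, by 7.6 kcal/mol.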